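Notes to self on the hydrogen shift in `[CH2:6]=[CH:8]/[CH:9]=[CH:1]\[C@H:2](C)[N+](=O)[O-]`. On first seeing the structures, the forecaster thought of a thermal shift of a hydrogen across a conjugated diene. What the drawing itself says is this. H2 sits on C2, the carbon that also bears the methyl group and the nitro group. H2-C2 breaks and H2-C6 forms, where C6 is the terminal methylene end of the diene. Along the chain, C2-C1 rises to a double bond and C9-C8 rises to a double bond. C1-C9 drops to a single bond and C8-C6 drops to a single bond. The result is `C/C=C\C=C(/C)[N+](=O)[O-]`, with the nitro group now on a double-bonded carbon.

The forecaster pictured H2 bridging the two carbon termini at the saddle point. It reasoned that such shifts cost a good deal of energy because a strong bond to hydrogen must be partly given up while the double bonds are only partly rearranged. The forecaster argued that the nitro group would polarise the breaking bond and steady the negative charge expected at C2. It also expected the product to be the more stable side, since the nitro-bearing double bond would be conjugated with the second one. From these two points the forecaster concluded that the barrier should come in below that of a plain diene. For the geometry, the forecaster reasoned that the hydrogen should sit roughly midway between the two carbons. It thought the breaking bond would be less stretched than the forming bond is long. The guessed look of the transition state was central.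

Now the calculated geometry, starting from the bond that breaks. The path starts with an H2-C2 distance of 1.10 Å at the reactant end of the path, and the optimised saddle point has an H2-C2 distance of 1.43 Å at the transition state. For this bond, the forecast of 1.38 Å for H2-C2 was 0.05 Å too short, which counts as a hit. The partner bond is H2-C6. The saddle point shows an H2-C6 distance of 1.42 Å, and the path finishes with an H2-C6 distance of 1.10 Å at the product end of the path. The blind forecast of 1.48 Å for H2-C6 at the transition state was 0.06 Å too long, which counts as a hit.

Next question: how far have the two bonds to hydrogen come in terms of bond order? A convention to remember: the bond orders are of Wiberg's kind, in the IAO basis and the charges are IAO charges, at B3LYP-D3(BJ)/def2-SVP. By this measure, H2-C2 has covered 53% of the way to its product bond order at the transition state, and H2-C6 has covered 48% of the way to its product bond order. The carbon chain at that point has C2-C1 with a bond order of 1.27, C1-C9 with a bond order of 1.51 and C9-C8 with a bond order of 1.41. The remaining chain bond is C8-C6 with a bond order of 1.41. Over the two bonds to H2, on average the two forming and breaking bonds stand at 50% of their change in bond order. On where the saddle point lies along the path, the blind forecast that the transition state would be central holds: this is a central transition state.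

Last, the energies. Convention for everything below: energies are given in free energy (low modes after Grimme, 1 atm) at ωB97M-V/def2-TZVP//B3LYP-D3(BJ)/def2-SVP in the gas phase, unless something else is named, and a barrier is counted from the reactant at its lowest located minimum. The two sides are separated by a reaction energy of -4.1 kcal/mol in free energy (low modes after Grimme, 1 atm) between the separate, relaxed molecules of the two sides at ωB97M-V/def2-TZVP//B3LYP-D3(BJ)/def2-SVP in the gas phase. A check on the medium: going from the gas phase to the SMD (solvation model based on density) continuum model of acetonitrile at B3LYP-D3(BJ)/def2-SVP, in electronic energy, moves the barrier, counted from the reactant at its lowest located minimum, by 0.4 kcal/mol, which counts as about the same. For the height of the climb across methods, keeping the structures of the saddle point and of the minima on both sides as B3LYP-D3(BJ)/def2-SVP gave them, the barrier in free energy (low modes after Grimme, 1 atm) above the reactant at its lowest located minimum in the gas phase is 31.5 kcal/mol at B3LYP-D3(BJ)/def2-SVP, 32.4 kcal/mol at B3LYP-D3(BJ)/6-31G(d), 29.3 kcal/mol at PBE0-D3(BJ)/def2-SVP, 33.4 kcal/mol at ωB97X-D/def2-SVP and 36.0 kcal/mol at ωB97M-V/def2-TZVP. Regarding that final value, the blind forecast of 31.0 kcal/mol for the barrier in free energy (low modes after Grimme, 1 atm) above the reactant at its lowest located minimum at ωB97M-V/def2-TZVP//B3LYP-D3(BJ)/def2-SVP in the gas phase was 5.0 kcal/mol too low.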